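`CC(=O)O/[CH:4]=[CH:7]/[CH:1]=[CH2:2].C[N:3]=[O:9]`

Which bonds have to be made and broken, with C4-N3 and C2-O9 the ones to look at, in `CC(=O)O/[CH:4]=[CH:7]/[CH:1]=[CH2:2].C[N:3]=[O:9]>>CC(=O)O[C@H:4]1[CH:7]=[CH:1][CH2:2][O:9][N:3]1C`?

As drawn, from left to right, this step is a hetero-Diels-Alder reaction of a diene with a heterodienophile.

Two bonds form, C4-N3 and C2-O9. None breaks as drawn: every other change is a change of order in a bond that stays in place. C4-C7 drops to a single bond, C1-C2 drops to a single bond, N3-O9 drops to a single bond, and C7-C1 rises to a double bond.

What does each molecule bring to these bonds? The diene `[CH2:2]=[CH:1]/[CH:7]=[CH:4]/OC(C)=O` is a chain of four carbons, C4, C7, C1 and C2, with double bonds at C4-C7 and C1-C2 and a single bond at C7-C1. C4 bears one hydrogen and the oxygen of an acetoxy group, while C2 is an unsubstituted methylene end. The heterodienophile `C[N:3]=[O:9]` is nitrosomethane: N3 bears a methyl group and is double-bonded to O9, and O9 bears nothing else.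

Which end of the diene joins which atom? C4, the carbon with the acetoxy group, joins N3, the atom with the methyl group. C2, the methylene end, joins O9.

What is new in the product `CC(=O)O[C@H:4]1[CH:7]=[CH:1][CH2:2][O:9][N:3]1C`? It has a six-membered ring with nitrogen and oxygen bonded to each other. C4 now bears the acetoxy oxygen, one hydrogen and N3, and is a stereocentre drawn with one configuration. C2 is now a methylene group bonded to O9.

What shape does the step have at the saddle point? There the reacting atoms C4, C7, C1, C2, O9 and N3 form a ring of six atoms, and the shape is exo.

Electronic energies in the gas phase, barriers from the separated molecules; both levels on geometries from B3LYP-D3(BJ)/def2-SVP. At B3LYP-D3(BJ)/def2-SVP this step's barrier is 10.1 kcal/mol, at ωB97M-V/def2-TZVP 20.2 kcal/mol: a move by +10.1 kcal/mol. For that change the class's median is +5.2 kcal/mol over 638 steps computed alike; eight of ten lie between +1.3 kcal/mol and +9.4 kcal/mol; this step lies over the upper end of that span. In eight of ten or more of these steps the class's median, added to the barrier at B3LYP-D3(BJ)/def2-SVP, gave the barrier at ωB97M-V/def2-TZVP to within 4.2 kcal/mol: on a next step of the class computed alike allow for that much. Tried on this step: 15.3 kcal/mol expected, 20.2 kcal/mol found at ωB97M-V/def2-TZVP: off by 4.9 kcal/mol, outside the allowance.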